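At the reactant end of the path, before any bond has started to change, one bicyclic molecule contains every atom of both products: `CC(C)(C)[C:10]1=[CH:5][C@H:9]2[O:3][C:4](=O)[C@:1]1(F)[CH:11]=[CH:7]2>>O=[C:4]=[O:3].CC(C)(C)[c:10]1[c:1](F)[cH:11][cH:7][cH:9][cH:5]1`. As drawn, from left to right, this step is a retro-Diels-Alder loss of carbon dioxide from the bicyclic adduct of a 2-pyrone and an alkyne.

The reactant, `CC(C)(C)[C:10]1=[CH:5][C@@H:9]2[CH:7]=[CH:11][C@@:1]1(F)[C:4](=O)[O:3]2`, has two bridgehead carbons, C1 and C9, joined by three bridges of two atoms each. One bridge runs through C10 and C5, drawn with a double bond between them. A second runs through C11 and C7, also drawn with a double bond between them. The third is the lactone link of C4 and O3: C4 carries a carbonyl oxygen and is bonded to C1, while O3 is bonded to C9. Any two bridges trace a six-membered ring through the bridgeheads, one ring of six carbons and two rings that contain the ester group.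

C1 bears the fluorine atom, alongside its bonds to C4, C10 and C11. C9 bears a hydrogen, alongside its bonds to O3, C5 and C7. The tert-butyl group stands on C10, the ring carbon next to C1, and C5, C7 and C11 each carry a hydrogen. Of the two bridgeheads, then, the one bonded to the carbonyl carbon carries fluorine and has the tert-butyl carbon as a neighbour, and the one bonded to the ring oxygen carries hydrogen.

Two bonds break in the step as drawn, C1-C4 and C9-O3, and these are the two bonds that tie the lactone link to the bridgeheads. C4 and O3 leave with the carbonyl oxygen as carbon dioxide, `O=[C:4]=[O:3]`, in which O3-C4 rises to a double bond. The six carbons left behind make up the ring of `CC(C)(C)[c:10]1[cH:5][cH:9][cH:7][cH:11][c:1]1F`, a benzene ring. C10-C5 and C11-C7, drawn double in the reactant, and C1-C11, C1-C10, C7-C9 and C9-C5, drawn single there, are ring bonds of that benzene ring in the product. The fluorine stays on C1 and the tert-butyl group stays on C10 from one end of the step to the other, and these two carbons remain neighbours in the product.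

Energies are electronic, at B3LYP-D3(BJ)/def2-SVP in the gas phase, counted from the minimum at the reactant end of the path; how far a bond has come means the share made of its change in Wiberg bond order between the path's two ends. The barrier comes to 13.0 kcal/mol, the reaction energy to -53.3 kcal/mol. At the saddle point C1-C4 measures 1.76 Å (bond order 0.63) and C9-O3 measures 1.92 Å (bond order 0.45). On the mean the two breaking bonds have come 38% of their way at the saddle point; the 372 steps of its class computed alike show a median of 39%, eight of ten between 36% and 41%: this step lies inside that span. These steps split at their median reaction energy, -53.4 kcal/mol: the more downhill half has its saddle points at a median of 39%, the other half at 39%: within a point of each other: in this class the two halves do not part; this step is of the less downhill half. Its class beside two others computed alike, in the order of their median reaction energies; each gives that median and the median of how far the bonds have come at the saddle points: this step's own class, 372 steps: -53.4 kcal/mol, 39%; 221 steps of the kind a [3,3]-sigmatropic rearrangement of an allylic imidate to an amide (the Overman type): -20.4 kcal/mol, 44%; 237 steps of the kind a loss of carbon dioxide from a 1,3,4-oxathiazol-2-one to a nitrile sulfide: +8.3 kcal/mol, 62%. Of every 100 steps of this step's class 0 have the bond in C1-C4's place further along at the saddle point, 83 the one in C9-O3's place, and in 17 the two are level or no call can be made; in this step C9-O3 is the further along. In this step's class the bonds have come within 3 points of the class's median in eight of ten or more of the steps: so much to allow for on a next step of the class.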